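`[BH3-:9][NH3+:6].FC(F)(F)[C:3](C1CCCC1)=[O:8]>>[BH2:9][NH2:6].FC(F)(F)[C@@H:3](C1CCCC1)[OH:8]`

`[BH3-:9][NH3+:6].COc1cccc([C:3](C(F)(F)F)=[O:8])c1>>[BH2:9][NH2:6].COc1cccc([C@@H:3](C(F)(F)F)[OH:8])c1`

One class holds both reactions shown: taken from left to right as drawn, either one is a transfer of two hydrogens from an amine borane to a carbonyl group.

One group separates the two reactions: the group on C3 is a cyclopentyl ring in the cyclopentyl member and a 3-methoxyphenyl ring in the 3-methoxyphenyl member. The bond changes are identical in both members, so I note them once.

Left-hand side, two molecules: the amine borane, with B9 bonded to N6, a formal minus charge on B9, a formal plus charge on N6, H9 on B9 and H6 on N6; and a ketone whose carbon C3 is double-bonded to O8 and carries a trifluoromethyl group beside the varied group.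

Right-hand side, again two molecules: an uncharged boron-nitrogen compound, with B9 bonded to N6, and a secondary alcohol.

New on the right: H9-C3 and H6-O8, the two bonds that form. Gone from the left: B9-H9 and H6-N6, the two bonds that break. C3-O8 drops to a single bond. C3 is drawn as a stereocentre on the right.

On both sides the varied group is bonded directly to C3, an atom whose bonds change. The link is a carbon of the five-membered ring in the cyclopentyl member and a carbon of the benzene ring in the 3-methoxyphenyl member. In the 3-methoxyphenyl member the methoxy group stands meta on that ring, with one ring carbon between its own ring carbon and the one bonded to C3.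

A reaction energy is, for both members, the difference between the separate, relaxed molecules of the two sides, left-hand side subtracted from right-hand side; at neither level is a structure relaxed again: reactants and products stand as optimised at B3LYP-D3(BJ)/def2-SVP; which member has the lower, that is the more negative, reaction energy is said only for differences above 1.0 kcal/mol; only the level changes; the reaction energies stay electronic and in the gas phase.

Taken at B3LYP-D3(BJ)/def2-SVP, the reaction energy is -26.5 kcal/mol in the cyclopentyl member's case and -23.2 kcal/mol in the 3-methoxyphenyl member's; the cyclopentyl member's reaction energy is the lower of the two, by 3.3 kcal/mol.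

At ωB97M-V/def2-TZVP the reaction energy of the cyclopentyl member is -28.2 kcal/mol and that of the 3-methoxyphenyl member -26.6 kcal/mol; the difference comes to 1.6 kcal/mol, and the lower value belongs to the cyclopentyl member.

The difference, the 3-methoxyphenyl member's reaction energy less the cyclopentyl member's, is itself a reaction energy: that of a formal exchange, the 3-methoxyphenyl member's reaction run forwards and the cyclopentyl member's run backwards.

From B3LYP-D3(BJ)/def2-SVP to ωB97M-V/def2-TZVP, -1.7 kcal/mol is the shift of the cyclopentyl member's reaction energy and -3.4 kcal/mol that of the 3-methoxyphenyl member's; the difference reads +3.3 kcal/mol at B3LYP-D3(BJ)/def2-SVP and +1.6 kcal/mol at ωB97M-V/def2-TZVP and so changes by 1.7 kcal/mol.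

For 275 counted pairs from 255 reactions of the class, one reaction energy shifts by 1.7 kcal/mol and a pair's difference by 0.5 kcal/mol (median sizes); in eight pairs out of ten the difference changes by 1.3 kcal/mol at most; of 200 pairs with a lower member at B3LYP-D3(BJ)/def2-SVP, that member is still the lower at ωB97M-V/def2-TZVP in 185, the other one in none, and the call is too close in 15; this pair was itself counted for the class.

On a further pair from this class, the difference at B3LYP-D3(BJ)/def2-SVP is kept as the estimate at ωB97M-V/def2-TZVP, with 1.3 kcal/mol either way covering eight cases out of ten; of the 200 ranked pairs the ranking survives in 185; single reaction energies are shifted at least twice as much, 1.7 kcal/mol against 0.5 kcal/mol in the median; agreement between the two settings is counted; the accuracy of either level is a separate matter.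

This pair's own difference changes by 1.7 kcal/mol between the two settings, outside the rule's 1.3 kcal/mol; the cyclopentyl member stays the lower member, at B3LYP-D3(BJ)/def2-SVP and at ωB97M-V/def2-TZVP.

How often such an estimate holds was counted on some computed cases of the class; for further cases it may hold less often.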